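The bonds to name in `CC[C@@:9]1(c2ccccc2Cl)[CH2:4][C:1](=O)[O:6]1>>CC[C:9](c1ccccc1Cl)=[O:6].O=[C:1]=[CH2:4]` are C4-C9, O6-C1, C4-C1 and C9-O6. The step drawn here, read from left to right, is a [2+2] cycloreversion of a beta-lactone to a ketene and a carbonyl compound. The reactant `CC[C@@:9]1(c2ccccc2Cl)[CH2:4][C:1](=O)[O:6]1` is a single neutral molecule built around a four-membered ring of C1, C4, C9 and O6. C1 is the carbonyl carbon of the lactone: it bears a doubly bonded oxygen outside the ring and is bonded to C4 and O6 inside it. O6 is the ring oxygen, and it links C1 to C9. C4 is a methylene group with two hydrogens, lying between C1 and C9. C9 is the quaternary ring carbon. Besides C4 and O6 it bears an ethyl group and a benzene ring with a chlorine at the ortho position, and it is a stereocentre. The ethyl group, the aryl ring and its chlorine stand outside the change: none of their bonds is among the four named. Two bonds of the ring break, C4-C9 and O6-C1, and they are opposite sides of the ring. The four-membered ring is gone, and two molecules stand in its place. C4-C1 rises to a double bond in `[CH2:4]=[C:1]=O`, the ketene, where C1 now bears two double bonds, one to C4 and one to its oxygen, and C4 bears its two hydrogens. C9-O6 rises to a double bond in `CC[C:9](=[O:6])c1ccccc1Cl`, a ketone, where C9 now bears O6, the ethyl group and the aryl ring, and is a stereocentre no longer. Counted from the reactant at its lowest located minimum; in this class one molecule passes through the saddle point; all at B3LYP-D3(BJ)/def2-SVP in the gas phase, the geometries and harmonic frequencies too. The energy that vibrations keep at absolute zero, the zero-point energy, differs between starting point and saddle point: that difference is added. This reaction's barrier: 51.0 kcal/mol in electronic energy, 48.1 kcal/mol with zero-point energy; the correction is -2.9 kcal/mol. 166 reactions of the class are counted: their median correction is -3.0 kcal/mol, and four of five run from -3.5 kcal/mol to -2.6 kcal/mol. Taking 3.0 kcal/mol off the electronic barrier of each of these reactions gave the one with zero-point energy to within 0.5 kcal/mol in at least four cases in five: the margin to keep. For this reaction the median correction gives 48.0 kcal/mol, the computed barrier 48.1 kcal/mol: a gap of 0.1 kcal/mol, inside the margin.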